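`C[Si](C)(C)[C:1]1=[C:2](C)[CH2:7][N:6]=[N:9][CH2:3]1>>C[Si](C)(C)[C:1]([C:2](C)=[CH2:7])=[CH2:3].[N:9]#[N:6]`

`C[C:2]1=[C:1](F)[CH2:3][N:9]=[N:6][CH2:7]1>>C[C:2]([C:1](F)=[CH2:3])=[CH2:7].[N:9]#[N:6]`

The pair shown is made of two reactions of a single class: from left to right as drawn, a retro-Diels-Alder loss of dinitrogen from a 3,6-dihydropyridazine to a diene each time.

The single change between the two structures is the group on C1: a trimethylsilyl group in the trimethylsilyl member, a fluoro group in the fluoro member. On the left-hand side of each reaction stands one molecule, a six-membered ring in which two adjacent nitrogen atoms share a double bond and a carbon-carbon double bond lies opposite them. On the right-hand side stand two molecules, an open-chain diene and dinitrogen. The atoms carry the same labels in both members, so one account serves for both. C3-N9 and C7-N6 break, which leaves no ring on the right-hand side. C3-C1 rises to a double bond, and so does C2-C7. C1-C2 drops to a single bond. N6-N9 rises to a triple bond. The changed group sits on C1 on both sides, and C1 is itself an atom with changing bonds, as one end of C3-C1 and of C1-C2. In the ring, C1 is next to C3, which loses its bond to N9; C7 and N6 are further off. In the diene, the group stands on an inner carbon of the chain C3-C1-C2-C7.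

Neither kind of energy has structures of its own: structures and harmonic frequencies are those of B3LYP-D3(BJ)/def2-SVP; lower means further towards the negative; at 1.0 kcal/mol or less apart, two reaction energies are too close to call; only the kind of energy changes; level and medium stay B3LYP-D3(BJ)/def2-SVP and the gas phase; for both members the reaction energy is taken between the separate, relaxed molecules of the two sides, right-hand side less left-hand side; each free energy is that of ideal gases at 1 atm and 298.15 K; where one molecule becomes two, vibration is traded for the free motion of a further molecule, and the entropy so gained puts the reaction energy in free energy below the electronic one.

In electronic energy, -27.3 kcal/mol is computed as the reaction energy of the trimethylsilyl member, -33.4 kcal/mol as that of the fluoro member; the fluoro member's reaction energy is the lower of the two, by 6.1 kcal/mol.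

For the reaction energy in free energy the calculation returns -42.5 kcal/mol for the trimethylsilyl member and -47.5 kcal/mol for the fluoro member: the fluoro member is lower in reaction energy by 5.0 kcal/mol.

The fluoro member's reaction energy less the trimethylsilyl member's equals the energy of an exchange on paper, in which the fluoro member's reaction runs forwards and the trimethylsilyl member's backwards.

The step from electronic energy to free energy changes the reaction energy of the trimethylsilyl member by -15.2 kcal/mol and that of the fluoro member by -14.1 kcal/mol; the difference between the two changes by 1.1 kcal/mol, from -6.1 kcal/mol to -5.0 kcal/mol.

For this class the count runs over 315 pairs, which draw on 253 reactions: signs aside, the median is 14.8 kcal/mol for a reaction energy's shift and 0.4 kcal/mol for a difference's change, and 0.8 kcal/mol bounds the change in eight pairs out of ten; a lower member can be named in electronic energy in 240 pairs: in free energy the same member is lower in 216, the other in none, and the call is too close in 24; that count includes this pair.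

In the case of one more pair from this class, take the difference as it stands in electronic energy and use that value in free energy: eight pairs out of ten stay within 0.8 kcal/mol; in 216 of the 240 ranked pairs the lower member stays the same; for a single reaction energy the median shift is 14.8 kcal/mol, two times the difference's 0.4 kcal/mol or more; what is measured is the change of the kind of energy, not the error of the harmonic treatment.

This pair: a change of 1.1 kcal/mol in the difference, outside the 0.8 kcal/mol that covers eight pairs in ten; in electronic energy as in free energy, the lower reaction energy belongs to the fluoro member.

How often such an estimate holds was counted on some computed cases of the class; for further cases it may hold less often.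

B3LYP-D3(BJ)/def2-SVP puts the electronic reaction energies too high: on the same geometries ωB97M-V/def2-TZVP gives -33.5 kcal/mol for the trimethylsilyl member and -38.9 kcal/mol for the fluoro member.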